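Two carbon-carbon bonds have to be broken in `CC(=O)c1ccc([C:7]2=[CH:2][C@H:8]3O[C@@H:1]2[CH:3]=[CH:6]3)cc1>>CC(=O)c1ccc(-[c:7]2[cH:2][cH:8]o[cH:1]2)cc1.[CH:6]#[CH:3]`, C8-C6 and C1-C3, and three links between atoms already joined, C8-C2, C7-C1 and C3-C6, have to take on multiple-bond character. The step drawn here, read from left to right, is a retro-Diels-Alder loss of an alkyne from a 7-oxanorbornadiene to a furan. No pair of atoms becomes newly bonded in this step. The reactant is a bicycle with two bridgehead carbons, C1 and C8, each of which holds one hydrogen. Three bridges join them: a single oxygen atom, the alkene carbons C7 and C2, and the alkene carbons C3 and C6. Within the carbon skeleton, C1 is bonded to C7 and C3, and C8 is bonded to C2 and C6. C7 bears a phenyl ring, which carries an acetyl group at the position para to C7. C2 bears one hydrogen. C3 and C6 bear one hydrogen each, and that bridge has no other substituent. When C8-C6 and C1-C3 break, C3 and C6 separate from the bicycle as one two-carbon fragment. C3-C6, a double bond in the reactant, rises to a triple bond, and this fragment is acetylene, with its one hydrogen on each carbon. C2-C7, the double bond of the reactant, drops to a single bond. C8-C2 rises to a double bond. C7-C1 rises to a double bond. What is new in the remaining molecule is the furan ring: five ring atoms, four carbons and one oxygen, with two double bonds, and the acetyl-bearing phenyl ring as its one substituent. Counted from the reactant at its lowest located minimum; in this class one molecule passes through the saddle point; all at B3LYP-D3(BJ)/def2-SVP in the gas phase, the geometries and harmonic frequencies too. The energy that vibrations keep at absolute zero, the zero-point energy, differs between starting point and saddle point: that difference is added. The barrier goes from 36.9 kcal/mol in electronic energy to 33.7 kcal/mol with zero-point energy: by -3.2 kcal/mol. 196 reactions counted for the class: a median correction of -2.9 kcal/mol, four in five between -3.4 kcal/mol and -2.3 kcal/mol. What to try on a further reaction of the class: take off 2.9 kcal/mol, allow a margin of 0.6 kcal/mol; at least four cases in five stayed inside that. For this reaction the median correction gives 34.0 kcal/mol, the computed barrier 33.7 kcal/mol: a gap of 0.3 kcal/mol, inside the margin.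

How often such an estimate holds was counted on some computed cases of the class; for further cases it may hold less often.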